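`C[O:7][CH2:6][C@H:4](N)[C:8]#N`

A: The ring in which the bonds change has four atoms, C4, C6, O7 and C8, and the reaction is `C[O:7][CH2:6][C@H:4](N)[C:8]#N>>N[CH:4]=[CH2:6].C[O:7][C:8]#N`.

B: Walk me round that ring. What is bonded to what on the left?

A: C4 carries the amino group, a hydrogen and the cyano group through C8. C4 is also joined to C6, a methylene carbon, and C6 holds O7, the oxygen of the methoxy group. O7 and C8 are the two ring atoms with no bond between them as drawn.

B: And on the right?

A: O7 sits on C8, which keeps its triple bond to nitrogen, and that makes one product, `COC#N`. C4 and C6 remain in the other, `[CH2:6]=[CH:4]N`, with the amino group still on C4.

B: Which bonds change, then?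

A: O7-C8 forms. C4-C8 breaks and C6-O7 breaks. C4-C6 rises to a double bond.

B: One new bond, two broken ones, all in that ring of four atoms. On what terms do we read the numbers?

A: The level is B3LYP-D3(BJ)/def2-SVP in the gas phase and the energies are given in electronic energy, unless something else is named; a barrier is counted from the minimum at the reactant end of the path. Throughout, the bond orders are of Wiberg's kind, in the IAO basis and the charges are IAO charges.

B: Take the pair O7 and C8, then C4-C8 and C6-O7. Where do they stand near the start of the stretch in which the bonds change?

A: 3% into the stretch of the path in which the bonds change, the electronic energy at B3LYP-D3(BJ)/def2-SVP in the gas phase stands at 31.1 kcal/mol above the minimum at the reactant end of the path; O7-C8 is 1.99 Å long (bond order 0.12), C4-C8 is 1.49 Å long (0.98), C6-O7 is 1.45 Å long (0.94).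

B: Where does the transition state lie?

A: The transition state lies at 49% of the stretch of the path in which the bonds change. The climb comes out as a 74.9 kcal/mol barrier in electronic energy above the minimum at the reactant end of the path at B3LYP-D3(BJ)/def2-SVP in the gas phase. Right beside it stands an 81.8 kcal/mol barrier in electronic energy above the minimum at the reactant end of the path at ωB97M-V/def2-TZVP//B3LYP-D3(BJ)/def2-SVP in the gas phase.

B: How far have the bonds changed there?

A: The three forming and breaking bonds have made 47% of their change in bond order at the transition state, on average: by that measure (under 40% early, over 60% late) it is central; where it lies on the way, in per cent of the stretch, is another measure.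

B: Do the bonds change together or one after the other?

A: Along the path C4-C8 lags behind O7-C8, and along the path C4-C8 lags behind C6-O7. The path runs in one stage.

B: Look at C4-C8 once more. What are its length and bond order then, and those of O7-C8 and C6-O7?

A: 73% into the stretch of the path in which the bonds change, the electronic energy at B3LYP-D3(BJ)/def2-SVP in the gas phase stands at 64.3 kcal/mol above the minimum at the reactant end of the path; O7-C8 is 1.36 Å long (bond order 1.00), C4-C8 is 1.90 Å long (0.37), C6-O7 is 2.18 Å long (0.11). The point at 73% of that stretch is not the path's end: its energy stands 47.9 kcal/mol above the minimum at the product end of the path. The calculation gives a reaction energy of 16.4 kcal/mol in electronic energy between the minima at the two ends of the path at B3LYP-D3(BJ)/def2-SVP in the gas phase.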